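Before you look at a single number, stand where the forecaster stood. It could see the structures, the bonds that change, the level and the medium. It could see no number from the calculation. So let us begin with what was on the page, which is this step: `C[CH:8]=[N+:9]=[N-:1].C[C:3](C=O)=[CH2:5]>>C[C@@H:8]1[N:9]=[N:1][CH2:5][C@:3]1(C)C=O`.

The step drawn here, read from left to right, is a 1,3-dipolar cycloaddition of a diazo compound to an alkene.

Partner A is `C[CH:8]=[N+:9]=[N-:1]`, which bears N1, C8 and N9, and partner B is `[CH2:5]=[C:3](C)C=O`, which bears C3 and C5. What can you read off the drawing? C8-C3 and N1-C5 form, and the ring that closes has five atoms: C8, N9, N1, C5 and C3. C8-N9 drops to a single bond, and so does C3-C5. C8 carries a methyl group, C3 carries a methyl group and the aldehyde group, and C5 is a methylene end.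

How did the forecaster reason from there? The forecaster reasoned that C8 would be the nucleophilic end of the dipole. It expected C5 to be the electrophilic carbon because the aldehyde group should pull density toward the carbonyl. The natural pairing would then be C8 with C5. The step as drawn joins C8 to C3 and N1 to C5. The forecaster judged this to be the mismatched sense of addition. It reasoned that C3 would become a fully substituted carbon and that the approach of C8 with its own methyl group would be costly. The forecaster concluded that both factors would push the barrier above that of the matched sense of addition.

What about the geometry? The forecaster thought that the C8-C3 contact would be the longer of the two. It expected the N1-C5 contact at the open terminal carbon to be somewhat more developed. Both contacts should stay long compared with the finished bonds. The forecaster reasoned that a strongly exothermic step should have an early transition state.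

Now open the calculation. The path has a single stage, and on it you find a saddle point with a single imaginary frequency of 413i cm-1. Its reacting atoms form a ring of five atoms, and the aldehyde group is s-trans to the reacting double bond beside it.

A word on the convention for the energies: here the level is ωB97M-V/def2-TZVP//B3LYP-D3(BJ)/def2-SVP in the gas phase, energies are told in electronic energy and a barrier is measured from the separated molecules, save where something else is named. Look at the two ends of the path next, where the calculation places a reaction energy that comes to -35.8 kcal/mol between the separate, relaxed molecules of the two sides, in electronic energy at ωB97M-V/def2-TZVP//B3LYP-D3(BJ)/def2-SVP in the gas phase.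

What does the climb cost each partner? The 20.3 kcal/mol of electronic energy to distort partner A, the 8.5 kcal/mol of electronic energy to distort partner B and the electronic interaction energy of -20.7 kcal/mol between them add up to the barrier of 8.1 kcal/mol in electronic energy above the separated molecules at B3LYP-D3(BJ)/def2-SVP in the gas phase.

Our main figure for the height of the step is an 11.8 kcal/mol barrier above the separated molecules, in electronic energy at ωB97M-V/def2-TZVP//B3LYP-D3(BJ)/def2-SVP in the gas phase. The blind forecast of 17.5 kcal/mol for the barrier in electronic energy above the separated molecules at ωB97M-V/def2-TZVP//B3LYP-D3(BJ)/def2-SVP in the gas phase lies 5.7 kcal/mol over the calculated value.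

Now turn to the orbitals. Partner A brings the HOMO of partner A at -5.7 eV at B3LYP-D3(BJ)/def2-SVP and the LUMO of partner A at -1.2 eV at B3LYP-D3(BJ)/def2-SVP. Partner B brings the HOMO of partner B at -7.1 eV at B3LYP-D3(BJ)/def2-SVP and the LUMO of partner B at -1.8 eV at B3LYP-D3(BJ)/def2-SVP. Which pairing has the narrower gap? The gap from the HOMO of partner B to the LUMO of partner A at B3LYP-D3(BJ)/def2-SVP, 5.9 eV, is larger than the gap from the HOMO of partner A to the LUMO of partner B at B3LYP-D3(BJ)/def2-SVP, 3.9 eV.

You also need a convention for the electrons: by bond order is meant the Wiberg bond order in the IAO basis, by charge the IAO charge, at B3LYP-D3(BJ)/def2-SVP. Where does the charge go? Partner A has given up 0.15 e of charge at the transition state, and partner B has taken up 0.15 e of charge at the transition state.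

And the new bonds, how long are they at the saddle point? Take the carbon-carbon contact, where the optimised structure has C8-C3 measuring 2.31 Å at the transition state; the forecast of 2.38 Å for C8-C3 is 0.07 Å longer than the calculated value and counts as a hit. The contact between nitrogen and carbon comes next, with N1-C5 measuring 2.09 Å. The forecast of 2.18 Å for N1-C5 is 0.09 Å longer than the calculated value and counts as a hit. For scale, you can set beside these C8-C3 measuring 1.57 Å at the product end of the path and N1-C5 measuring 1.48 Å.

What has happened to the bonds the partners brought along? At the saddle point they carry a bond order of 1.30 for C8-N9 at the transition state, a bond order of 1.44 for C3-C5 and a bond order of 2.22 for N9-N1.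

How far have the two new bonds come? The bond order of C8-C3 at the transition state, 0.30, is smaller than that of N1-C5, 0.41. C8-C3 stands at 32% of its change in bond order at the transition state, and N1-C5 stands at 40% of its change in bond order. On average the two forming bonds stand at 36% of their change in bond order.

That leaves the place of the saddle point on the path: the blind forecast that the transition state would be early holds: the saddle point is early.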